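To make and break in `C[C:3]#[CH:5].N#CC[S:4][OH:7]>>C[C:3](=[CH2:5])[S@:4](CC#N)=[O:7]`: C5-H7 and C3-S4 form, O7-H7 breaks. The step drawn here, read from left to right, is a syn addition of a sulfenic acid to an alkyne over five centres, giving the vinyl sulfoxide. The alkyne is propyne: C3 carries the methyl group, C5 carries one hydrogen, and C5-C3 drops from a triple to a double bond. The acid partner has S4 bearing a cyanomethyl group and O7, with H7 on O7. H7 passes from O7 to C5. In the product, C5 is a methylene end with two hydrogens, the former H7 being one of them. S4 there bears C3, the cyanomethyl group and O7, with the sulfur-oxygen link drawn double, and it is a stereocentre, drawn with one configuration. Nothing was optimised in a solvent model: the gas-phase geometries are kept, and the energy in such a model is computed on them as they are; a barrier is counted from the separated molecules; one level serves throughout, B3LYP-D3(BJ)/def2-SVP, and the energies are electronic. The barrier of this step is 9.6 kcal/mol in the gas phase, 11.7 kcal/mol in a conductor-like polarizable continuum model of acetonitrile; that makes a shift of +2.1 kcal/mol. Among the steps counted for the class, 338 in all, the same change of medium shifts the barrier by +3.0 kcal/mol in the median, and by +2.3 kcal/mol to +3.7 kcal/mol in eight of ten; this step is one of the counted; it lies below that span. With a further step of the class in view, the barrier in the gas phase plus 3.0 kcal/mol serves as the estimate of the one in the conductor-like model of acetonitrile, in most cases within 0.7 kcal/mol, the farthest that the span runs from its median; the margin speaks of the shift alone and leaves open whether the continuum model is right. For the step at hand, 9.6 kcal/mol plus 3.0 kcal/mol gives 12.6 kcal/mol, beside 11.7 kcal/mol computed in the conductor-like model of acetonitrile, a distance of 0.9 kcal/mol, outside the margin; without the 3.0 kcal/mol of the rule the gap is 2.1 kcal/mol.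

How often such an estimate holds was counted on some computed cases of the class; for further cases it may hold less often.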